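`C[C:9]1(OO)[O:1]C[CH:4](C)[O:2]1`

Four atoms carry all the change at the saddle point: O1, C9, O2 and C4 form a ring of four reacting atoms there. The starting material `C[C:9]1(OO)[O:1]C[CH:4](C)[O:2]1` is a five-membered cyclic acetal-type ring. C9 holds a methyl group, a hydroperoxy group and both ring oxygens. O1 is tied to a methylene carbon, and that carbon is tied to C4, which bears a methyl group and O2.

Read the arrows off the drawing. O1-C9 breaks and C4-O2 breaks. That cuts the molecule into two parts. C4-O1 forms, and O1, the methylene carbon and C4 are then a three-membered ring, the epoxide `CC1CO1`. C9 keeps its methyl group, its hydroperoxy group and O2, and C9-O2 rises to a double bond, which gives the peracid `CC(=O)OO`.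

For someone who makes molecules the first question is plain: how high is the climb for this fragmentation? The second question is about the number itself: what does it come to when the energies are taken at other levels? The saddle point and the minima on both sides were optimised at B3LYP-D3(BJ)/def2-SVP; every other level is a single point on those structures.

A word on conventions comes before any energy: unless something else is named, an energy here is an electronic energy at B3LYP-D3(BJ)/def2-SVP in the gas phase, and a barrier is counted from the minimum at the reactant end of the path.

For the geometry's own level the calculation finds a barrier of 70.8 kcal/mol in electronic energy above the minimum at the reactant end of the path at B3LYP-D3(BJ)/def2-SVP in the gas phase. With the dispersion term left off, the same step has a barrier of 71.0 kcal/mol in electronic energy above the minimum at the reactant end of the path at B3LYP/def2-SVP//B3LYP-D3(BJ)/def2-SVP in the gas phase. The third level on offer yields a barrier of 74.2 kcal/mol in electronic energy above the minimum at the reactant end of the path at ωB97M-V/def2-TZVP//B3LYP-D3(BJ)/def2-SVP in the gas phase.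

What about the energy of the two fragments against the starting ring? In the optimising level's own terms the step shows a reaction energy of 16.0 kcal/mol in electronic energy between the minima at the two ends of the path at B3LYP-D3(BJ)/def2-SVP in the gas phase. The second level assigns it a reaction energy of 13.9 kcal/mol in electronic energy between the minima at the two ends of the path at B3LYP/def2-SVP//B3LYP-D3(BJ)/def2-SVP in the gas phase. From the third comes a reaction energy of 17.7 kcal/mol in electronic energy between the minima at the two ends of the path at ωB97M-V/def2-TZVP//B3LYP-D3(BJ)/def2-SVP in the gas phase.

Now the shifts in the barrier, taken in the same order of levels. To begin, going from B3LYP-D3(BJ)/def2-SVP to B3LYP/def2-SVP//B3LYP-D3(BJ)/def2-SVP, in electronic energy in the gas phase, moves the barrier, counted from the minimum at the reactant end of the path, by 0.2 kcal/mol, which counts as about the same. Then, going from B3LYP-D3(BJ)/def2-SVP to ωB97M-V/def2-TZVP//B3LYP-D3(BJ)/def2-SVP, in electronic energy in the gas phase, raises the barrier, counted from the minimum at the reactant end of the path, by 3.4 kcal/mol.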